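Let us start with what is drawn. Our reactant is `C=C(ON)OC(N)=O`, and with labels on the reacting atoms it is `C=[C:1]([O:7][C:9](N)=O)[O:5]N`. C1 is one end of a carbon-carbon double bond whose other end is a terminal methylene group. C1 also carries two oxygens. O5 bears an amino group. O7 is tied to C9, and C9 has a carbonyl oxygen and an amino group of its own. The products are `N[O:5][C:9](N)=O` and `C=[C:1]=[O:7]`. Reading one side against the other, C9-O5 forms, C9-O7 breaks and C1-O5 breaks, while C1-O7 rises to a double bond. The reacting atoms C1, O5, C9 and O7 close a ring of four atoms at the transition state.

What would one expect from the drawing alone? The forecaster reasoned that O5 is the more nucleophilic of the two oxygens on C1, since its amino group is not tied into a carbonyl. It thought that O5 would swing onto C9 and would leave C1 readily, with O7 expected to support the departing C1. The forecaster pictured two stages over one transition state. A migration of O5 from C1 to C9 should come first, and a collapse should come second, with C9-O7 giving way as the carbonyl at C9 is restored. C1-O5 was therefore expected to change before C9-O7. The forecaster argued that the four-centre arrangement and the costly products should push the barrier up, and that the leaving ability of O5 and the push from O7 should moderate it. The forecaster judged that the transition state would be central.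

Now we walk the path. On conventions, what follows is electronic energy at B3LYP-D3(BJ)/def2-SVP in the gas phase wherever nothing else is named, with each barrier counted from the minimum at the reactant end of the path. For the bonds, by bond order is meant the Wiberg bond order in the IAO basis.

We stop on the way up and look at the three bonds around O5 and C9: 25% into the stretch of the path in which the bonds change, the electronic energy at B3LYP-D3(BJ)/def2-SVP in the gas phase stands at 23.5 kcal/mol above the minimum at the reactant end of the path; C9-O5 is 2.03 Å long (bond order 0.13), C9-O7 is 1.56 Å long (0.74), C1-O5 is 1.39 Å long (0.96).

What to look at next is the top of the profile, with the same three bonds in view. Where does it lie? The transition state comes at 56% of the stretch of the path in which the bonds change. At that place, 56% into the stretch of the path in which the bonds change, the electronic energy at B3LYP-D3(BJ)/def2-SVP in the gas phase stands at 42.6 kcal/mol above the minimum at the reactant end of the path; C9-O5 is 1.72 Å long (bond order 0.49), C9-O7 is 2.01 Å long (0.26), C1-O5 is 1.55 Å long (0.69).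

That top is a 42.6 kcal/mol barrier in electronic energy above the minimum at the reactant end of the path at B3LYP-D3(BJ)/def2-SVP in the gas phase. On the same geometries the second method yields a 44.7 kcal/mol barrier in electronic energy above the minimum at the reactant end of the path at ωB97M-V/def2-TZVP//B3LYP-D3(BJ)/def2-SVP in the gas phase. As to the height, the blind forecast of 39.0 kcal/mol for the barrier in electronic energy above the minimum at the reactant end of the path at B3LYP-D3(BJ)/def2-SVP in the gas phase was 3.6 kcal/mol too low.

Two comparisons at the saddle point are worth writing on the board. At the transition state, C9-O7 is further along than C9-O5. Likewise, at the transition state, C1-O5 is less advanced than C9-O7.

How do the bonds spread over the path? For each bond in turn, C9-O7 is half changed at 42% of the stretch of the path in which the bonds change, C9-O5 is half changed at 57% of that stretch, and C1-O5 is half changed at 66% of that stretch.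

Concerning the sequence, the blind forecast that C1-O5 would change before C9-O7 along the path has the numbers leaning against it: they put C9-O7 ahead, though not by enough on every measure for a firm call. The forecast that the path would run in two stages does not hold: the path has a single stage. On where the saddle point sits, the forecast that the transition state would be central holds: judged by how far the bond changes have come, the transition state is central.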